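Notes for later, on one step: `Clc1ccccc1[N:4]=[N+:3]=[N-:2].C/[CH:5]=[CH:6]\C=O>>C[C@H:5]1[N:2]=[N:3][N:4](c2ccccc2Cl)[C@H:6]1C=O`.

Two bonds have to be made here, N4-C6 and N2-C5, and the drawing shows none that breaks outright. N4, the nitrogen carrying the chlorophenyl ring, goes onto C6, the carbon carrying the carbonyl group. N2, the terminal nitrogen, goes onto C5, the carbon carrying the methyl group. C6-C5 drops to a single bond. N4-N3 drops to a single bond as well. N3 stays in the middle, between N2 and N4. The formal plus and minus of the azide are gone in the product, which is drawn neutral at every atom. So the chain of three nitrogens and the two alkene carbons close up, and the product ring has five atoms: N2, N3, N4, C6 and C5.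

The step drawn here, read from left to right, is a 1,3-dipolar cycloaddition of an azide to an alkene.

Open questions for me: how high is the barrier of this step, from which starting point is that height counted, what happens to the number when the level changes, and where does the step end?

Convention for these notes: unless something else is named, an energy here is an electronic energy at ωB97M-V/def2-TZVP on geometries from B3LYP-D3(BJ)/def2-SVP in the gas phase and a barrier is counted from the separated molecules. The saddle point of the step comes with a barrier that comes to 15.9 kcal/mol above the separated molecules, in electronic energy at ωB97M-V/def2-TZVP//B3LYP-D3(BJ)/def2-SVP in the gas phase.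

Now the starting point. The separated molecules are one possible zero. The two partners also form a complex at the reactant end of the path, a minimum of its own, and that gives a second zero. The same saddle point then has a barrier that comes to 23.4 kcal/mol above the complex of the two partners, in electronic energy at ωB97M-V/def2-TZVP//B3LYP-D3(BJ)/def2-SVP in the gas phase. How far apart do the two zeros lie? Counted from the complex of the two partners the barrier in electronic energy at B3LYP-D3(BJ)/def2-SVP in the gas phase is 8.8 kcal/mol higher than counted from the separated molecules. Keep basis-set superposition in mind: with a double-zeta basis, partners that sit close use each other's basis functions, so the complex and the saddle point both come out a few kcal/mol too low relative to the separated molecules.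

Next question: same geometries, other levels. With the saddle point and the minima on both sides kept as optimised at B3LYP-D3(BJ)/def2-SVP, the barrier in electronic energy above the separated molecules in the gas phase comes to 11.4 kcal/mol at B3LYP-D3(BJ)/def2-SVP, 18.5 kcal/mol at M06-2X/def2-TZVP, 15.3 kcal/mol at ωB97X-D/6-311+G(d,p) and 15.9 kcal/mol at ωB97M-V/def2-TZVP. I want the shifts written down one at a time as well. Against the geometry's own level, in electronic energy in the gas phase, the change from B3LYP-D3(BJ)/def2-SVP to M06-2X/def2-TZVP//B3LYP-D3(BJ)/def2-SVP raises the barrier, counted from the separated molecules, by 7.1 kcal/mol. Next to it, in electronic energy in the gas phase, the change from B3LYP-D3(BJ)/def2-SVP to ωB97X-D/6-311+G(d,p)//B3LYP-D3(BJ)/def2-SVP raises the barrier, counted from the separated molecules, by 3.9 kcal/mol.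

That leaves the product end of the path, with the five-membered ring closed.

The step has a reaction energy that comes to -20.2 kcal/mol between the minima at the two ends of the path, in electronic energy at ωB97M-V/def2-TZVP//B3LYP-D3(BJ)/def2-SVP in the gas phase.

The step shows a reaction energy that comes to -12.4 kcal/mol between the minima at the two ends of the path, in electronic energy at B3LYP-D3(BJ)/def2-SVP in the gas phase.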